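`CC(N)[N+:8](C)([O-:5])[C:6](C)(C)C`

Student: If I swap the 1-aminoethyl group on N8 for a vinyl group, what happens to the barrier for moving the tert-butyl group from nitrogen to oxygen?

Let us read the structures. The reactant of the 1-aminoethyl member is `CC(N)[N+:8](C)([O-:5])[C:6](C)(C)C`, and that of the vinyl member is `C=C[N+:8](C)([O-:5])[C:6](C)(C)C`. In each, N8 carries a formal positive charge and four substituents: a methyl group, the negatively charged O5, the tert-butyl carbon C6, and the group that varies. In the products, `CC(N)[N:8](C)[O:5][C:6](C)(C)C` and `C=C[N:8](C)[O:5][C:6](C)(C)C`, C6 sits on O5. Two bonds change: C6-O5 forms and C6-N8 breaks. With O5 bonded to N8 throughout, the three reacting atoms make a ring of three at the saddle point. The group that varies sits directly on N8, an atom that gives up a bond. In one member the atom attached to N8 is a saturated carbon bearing a methyl and an amino group; in the other it is one end of a carbon-carbon double bond.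

What would one expect from the drawings alone? The forecaster pictured the step as a loosening of the carbon-nitrogen bond toward a tert-butyl radical and an aminoxyl fragment in close contact. It reasoned that the energy of the saddle point should depend on how well that fragment is stabilised. The forecaster argued that a vinyl group on nitrogen could spread the developing radical character over its two unsaturated carbons. The amino group of the other member was thought to sit too remote from nitrogen to give more than weak help. The vinyl member was therefore expected to have the lower barrier, by a clear margin.

Now the energies, with their convention: what follows is electronic energy at B3LYP-D3/TZVP in the gas phase wherever nothing else is named, with each barrier counted from the reactant as the data set optimised it on its own. The energies are the RGD1 data set's own, at B3LYP-D3/TZVP; the set assigned each saddle point to its reaction with a trained classifier and reports no path followed from any of them at a DFT level; bond orders and charges are ours, at B3LYP-D3(BJ)/def2-SVP on the data set's geometries. The calculation gives the effect of the swap directly: the barrier in electronic energy at B3LYP-D3/TZVP in the gas phase (above the reactant as the data set optimised it on its own) of the 1-aminoethyl member lies 5.4 kcal/mol above that of the vinyl member. On which member lies below: the blind forecast that the vinyl member would have the lower barrier holds: the barrier in electronic energy at B3LYP-D3/TZVP in the gas phase (above the reactant as the data set optimised it on its own) for the vinyl member, 43.4 kcal/mol, is lower than that for the 1-aminoethyl member, 48.8 kcal/mol. On the size of the gap: the blind forecast of 4.0 kcal/mol for the gap by which the vinyl member would lie below the other, both barriers taken in electronic energy at B3LYP-D3/TZVP in the gas phase (above the reactant as the data set optimised it on its own), came out 1.4 kcal/mol too small, which counts as a hit.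

Next, the two saddle points side by side. A word on the quantities: the bond orders are of Wiberg's kind, in the IAO basis and the charges are IAO charges, at B3LYP-D3(BJ)/def2-SVP on the data set's geometries. The varied group sits on N8, and the bond to ask about is C6-N8. For one member, at the transition state of the 1-aminoethyl member, C6-N8 is further along than C6-O5. For the other, at the transition state of the vinyl member, C6-O5 is less advanced than C6-N8. On how evenly the two bonds change, the synchronicity at the transition state of the 1-aminoethyl member, 0.63, is larger than that at the transition state of the vinyl member, 0.50. The atom that bears the varied group comes next: the charge on N8 at the transition state of the 1-aminoethyl member, -0.03 e, is more negative than that at the transition state of the vinyl member, 0.04 e. For the remaining quantities, the two members are about the same in the mean share of their change in bond order that the two forming and breaking bonds have made, the charge on C6 and the charge on O5, all at the transition state, and the transition state is central in both members. Finally, the product side: the reaction energy in electronic energy at B3LYP-D3/TZVP in the gas phase (between the molecules of the two sides, each as the data set optimised it on its own) for the 1-aminoethyl member, -21.8 kcal/mol, is higher than that for the vinyl member, -23.0 kcal/mol.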